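In `Br[C@@H:4]1[CH:2]=[CH:3][O:1]1>>Br/[CH:4]=[CH:2]\[CH:3]=[O:1]`, O1-C4 has to break, C2-C4 and O1-C3 have to become double bonds, and C3-C2 has to become a single bond. The step drawn here, read from left to right, is a four-electron ring opening of a 2H-oxete. The reactant is a four-membered ring of O1, C3, C2 and C4, with its double bond between C2 and C3. C4 is the stereocentre of the ring and carries the bromine and one hydrogen, while C2 and C3 carry one hydrogen each. The product is an open-chain aldehyde with a vinyl bromide end: the carbonyl group is made up of C3 and O1, and the carbon-carbon double bond joins C2 and C4. On that double bond, the bromine on C4 and the aldehyde carbon C3 on C2 stand on the same side as drawn, and C4 is a stereocentre no longer. The four former ring atoms now form a chain running C4, C2, C3, O1. The energies are electronic, in the gas phase; a reaction energy is the difference between the reactant and the product, each at its lowest located minimum; only the level of the energy changes: the geometries are those of B3LYP-D3(BJ)/def2-SVP. This step's reaction energy reads -28.7 kcal/mol at B3LYP-D3(BJ)/def2-SVP and -23.9 kcal/mol at ωB97M-V/def2-TZVP: the reaction energy shifts by +4.8 kcal/mol. In this class, with 319 steps counted, the median shift is +4.3 kcal/mol, with eight of ten between +2.6 kcal/mol and +5.8 kcal/mol; this step is among those counted and lies inside that span. For a further step in this class, add 4.3 kcal/mol to the value at B3LYP-D3(BJ)/def2-SVP, and the result estimates its reaction energy at ωB97M-V/def2-TZVP, give or take 1.7 kcal/mol (how far the span above reaches from its median); the margin tells how well the one level can stand in for the other in this class, not how accurate either is. On this step: -28.7 kcal/mol plus 4.3 kcal/mol gives -24.4 kcal/mol; at ωB97M-V/def2-TZVP the calculation gives -23.9 kcal/mol, a gap of 0.5 kcal/mol, inside the margin.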